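Let us start at the board with what is drawn: `O=[N+]([O-])c1cccc([C:9]#[CH:3])c1.C1CO[BH:2]O1>>O=[N+]([O-])c1cccc(/[CH:9]=[CH:3]/[B:2]2OCCO2)c1`. The carbon C9 carries the aryl ring, and the nitro group stands meta to the alkyne on that ring. C3 carries one hydrogen. The other partner is a five-membered ring of boron, two oxygens and two carbons. B2 sits between the two ring oxygens and carries H2. C3-B2 forms, C9-H2 forms, and B2-H2 breaks. As drawn, from left to right, this step is a hydroboration of an alkyne by a free monomeric borane, boron and hydrogen adding to one side over four centres.

Two things stay open on the board. How high does the saddle point of this step stand? And when somebody quotes that height, which kind of energy and which starting point stand behind the number?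

We fix one convention before any energy: the setting, unless another is named: electronic energy, ωB97M-V/def2-TZVP//B3LYP-D3(BJ)/def2-SVP, the gas phase, with a barrier measured from the separated molecules. On that footing the calculation gives a barrier of 35.6 kcal/mol above the separated molecules, in electronic energy at ωB97M-V/def2-TZVP//B3LYP-D3(BJ)/def2-SVP in the gas phase. That is the bottom rung of a ladder of kinds of energy, and we climb it one kind at a time. Next comes a barrier of 35.4 kcal/mol above the separated molecules, in electronic energy with zero-point energy at ωB97M-V/def2-TZVP//B3LYP-D3(BJ)/def2-SVP in the gas phase. Then we reach a barrier of 35.0 kcal/mol above the separated molecules, in enthalpy at ωB97M-V/def2-TZVP//B3LYP-D3(BJ)/def2-SVP in the gas phase. Free energy is the following rung, with a barrier of 47.4 kcal/mol above the separated molecules, in free energy (harmonic, 1 atm) at ωB97M-V/def2-TZVP//B3LYP-D3(BJ)/def2-SVP in the gas phase. A different treatment of the low modes yields a barrier of 48.3 kcal/mol above the separated molecules, in free energy (low modes after Grimme, 1 atm) at ωB97M-V/def2-TZVP//B3LYP-D3(BJ)/def2-SVP in the gas phase.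

A standard state fixes the concentration or pressure at which every species is taken to stand when its free energy is quoted, and for a dissolved species that is a fixed molar concentration in place of a fixed gas pressure. Taking that standard state, we arrive at a barrier of 45.5 kcal/mol above the separated molecules, in free energy (harmonic, 1 M) at ωB97M-V/def2-TZVP//B3LYP-D3(BJ)/def2-SVP in the gas phase. With the low modes treated as before, the calculation reaches a barrier of 46.4 kcal/mol above the separated molecules, in free energy (low modes after Grimme, 1 M) at ωB97M-V/def2-TZVP//B3LYP-D3(BJ)/def2-SVP in the gas phase.

Every number so far is counted from the separated molecules. But the two partners also meet in a complex at the reactant end of the path, and that minimum is a starting point of its own. Counted from it, the saddle point stands at a barrier of 41.1 kcal/mol above the complex of the two partners, in electronic energy at ωB97M-V/def2-TZVP//B3LYP-D3(BJ)/def2-SVP in the gas phase. The free energy from that same zero comes to a barrier of 41.7 kcal/mol above the complex of the two partners, in free energy (harmonic, 1 M) at ωB97M-V/def2-TZVP//B3LYP-D3(BJ)/def2-SVP in the gas phase. How far apart do the two zeros lie? Counted from the complex of the two partners the barrier in electronic energy at B3LYP-D3(BJ)/def2-SVP in the gas phase is 7.6 kcal/mol higher than counted from the separated molecules. One caution: in a basis of this size each partner borrows the other's basis functions once the two are close, which lowers the complex and the transition state by a few kcal/mol against the separated molecules (basis-set superposition).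

Where, then, does the step lead? The step shows a reaction energy of -47.3 kcal/mol between the minima at the two ends of the path, in electronic energy at B3LYP-D3(BJ)/def2-SVP in the gas phase. The step carries a reaction energy of -45.6 kcal/mol between the minima at the two ends of the path, in electronic energy at ωB97M-V/def2-TZVP//B3LYP-D3(BJ)/def2-SVP in the gas phase.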